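I start with what sits beside the moving part. Here it is: `N1(CC=[C:7](CC1)[C:2]([NH:4][c:6]1cnc(C(F)(F)F)c[cH:5]1)=[O:3])c1ncccc1C(F)(F)F` C2 holds O3 and C7, and C7 is an alkene carbon in a six-membered ring with one nitrogen. That ring nitrogen carries a pyridine ring with a trifluoromethyl group. N4 holds H4 and C6, and C6 belongs to another pyridine ring, which has its own trifluoromethyl group. The moving part is C2-N4, between these neighbours. The motion is a rotation around the bond from carbon to nitrogen in an N-aryl amide. I want numbers behind my reading. The origin of both geometries and energies is a neural network potential, OrbMol v2. Before those, I set down what the blind forecast said.

The forecaster read the start as the usual extended secondary amide and the end as a folded form, with the aryl ring swung toward C7. That folded form lost the favourable alignment of the carbonyl and nitrogen-hydrogen dipoles and pressed the ring against the alkene of the tetrahydropyridine, and twisting the ring out of the amide plane gave relief only at a cost in conjugation, so the forecaster placed the end above the start. The barrier was taken to come mainly from breaking the overlap between the nitrogen lone pair and the carbonyl. Two features seemed to cut that cost below that of a plain secondary amide: the electron-poor pyridine ring, with its trifluoromethyl group, still offered the nitrogen conjugation at the saddle, and the alkene at C7 made the carbonyl a weaker acceptor. The extra polarisation of the amide by that ring counted against this, but the forecaster judged it minor. At the saddle, N4 was pictured as pyramidalising with the resonance lost, and C2-N4 was pictured stretching toward a single bond, held a little short of one by the trigonal character of the carbon.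

Now the calculation. The potential was trained to match ωB97M-V/def2-TZVPD. I go to the energies. Counting starts at the starting form, in gas-phase electronic energy. The path demands a climb of 15.7 kcal/mol to the saddle point. One initial conformer lies behind the barrier. The guess for the barrier, 15.0 kcal/mol, was 0.7 kcal/mol too low. The step ends 5.3 kcal/mol above its start. The guess of 3.5 kcal/mol for end minus start turned out 1.8 kcal/mol too low. The finish faces a barrier of 10.4 kcal/mol for the way back. Only one of the two ways over the top was computed. I follow the atoms next. C6 and H4 trade places: C6 is on the side of O3 at the outset, H4 at the finish. The torsion O3-C2-N4-H4 goes from about 175° at the outset to 71° at the top and to about 10° at the finish. The dihedral angle O3-C2-N4-C6 runs from about 0° at the outset to -63° at the top and to about -160° at the finish. At the top C6 and H4 straddle the carbonyl plane and lean toward O3. I turn to the nitrogen. At the outset the sum of the three bond angles at N4 is 360°, at the top about 345°, at the finish 359°. The tilt about N4-C6, counted from flat, moves from about 5° through about 30° at the top to about 25°. I check the carbonyl carbon. At the outset C2-O3 is 1.21 Å, at the top 1.20 Å, at the finish 1.21 Å. C2-C7 is 1.49 Å at the top, against 1.50 Å at the outset and 1.50 Å at the finish. A turn about C2-C7 comes with the motion. I end on the axis. C2-N4 passes from 1.38 Å through 1.45 Å at the top to 1.38 Å. For the axis at the saddle point the guess came to 1.43 Å, 0.02 Å too short.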